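Groups at the reacting atoms, as drawn in `[BH3-:9][NH3+:8].C[C:2](CC1CCC1)=[O:3]>>[BH2:9][NH2:8].C[C@@H:2](CC1CCC1)[OH:3]`: a methyl group and a methylene group flank the carbonyl carbon C2, and B9 and N8 are bonded to each other, each carrying hydrogens. As drawn, from left to right, this step is a transfer of two hydrogens from an amine borane to a carbonyl group. The amine borane is `[BH3-:9][NH3+:8]`: B9 carries three hydrogens and a formal minus charge, and N8 carries three hydrogens and a formal plus charge. Of those six hydrogens, two move: H9 on B9 and H8 on N8. The other four stay where they are as drawn. The carbonyl partner is the ketone `C[C:2](=[O:3])CC1CCC1`. O3 is bonded to C2 alone, by a double bond, and C2 has no hydrogen on it. The methylene group links the carbonyl carbon to a cyclobutane. That ring has four carbons and no other substituent. On the boron side, B9-H9 breaks and H9 goes to the carbonyl carbon, where H9-C2 is the new bond. On the nitrogen side, H8-N8 breaks and H8 goes to the oxygen, where H8-O3 is the new bond. C2-O3 drops to a single bond. New in the alcohol `C[C@H:2]([OH:3])CC1CCC1`: C2 now bears a hydrogen and a hydroxyl group beside its methyl and methylene groups, and it is drawn as a stereocentre with one defined configuration. In the other product, `[BH2:9][NH2:8]`, B9 and N8 each bear two hydrogens and no formal charge. Electronic energies in the gas phase, barriers from the complex of the two partners; both levels on geometries from B3LYP-D3(BJ)/def2-SVP. The two molecules first bind to a complex that lies 10.5 kcal/mol below them at M06-2X/def2-TZVP; from the separated molecules the saddle point stands at 4.7 kcal/mol: the barriers here count from the complex, where the climb starts. From M06-2X/def2-TZVP to ωB97M-V/def2-TZVP this step's barrier goes from 15.2 kcal/mol to 17.7 kcal/mol: by +2.5 kcal/mol. Its class, 155 steps computed alike, has a median of +2.3 kcal/mol for that change, with eight of ten from +1.7 kcal/mol to +2.9 kcal/mol: this step lies inside that span. The barrier at M06-2X/def2-TZVP with the class's median added came within 0.6 kcal/mol of the barrier at ωB97M-V/def2-TZVP in eight of ten or more of these steps: allow for as much on a next step of the class. This step's own sum, 17.5 kcal/mol, misses its barrier at ωB97M-V/def2-TZVP by 0.2 kcal/mol: within the allowance; with nothing added the two barriers lie 2.5 kcal/mol apart; this step is itself among the 155 steps counted.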